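Which groups sit on the reacting atoms in `CC(C)(C(F)(F)F)[C:8]#[CH:3].C1CO[BH:4]O1>>CC(C)(C(F)(F)F)/[CH:8]=[CH:3]/[B:4]1OCCO1`? Start with the left-hand molecule, `[CH:3]#[C:8]C(C)(C)C(F)(F)F`, an alkyne with a terminal end. C3 is that end, and it bears a hydrogen. C8 is the inner alkyne carbon, and next to it stands a carbon with two methyl groups and a trifluoromethyl group on it. Now the other molecule, `[BH:4]1OCCO1`: a five-membered ring of one boron, two oxygens and two carbons. Its boron, B4, bears the hydrogen H4. As drawn, from left to right, this step is a hydroboration of an alkyne by a free monomeric borane, boron and hydrogen adding to one side over four centres.

What do you find on the right-hand side? One molecule, `CC(C)(/[CH:8]=[CH:3]/[B:4]1OCCO1)C(F)(F)F`, an alkene that holds every atom of the two molecules on the left. Which bonds are new there? You can count two: C3-B4 forms, joining the alkyne end to boron, and C8-H4 forms, placing the hydrogen on the inner carbon. Which bond is gone? B4-H4 breaks. C3-C8, a triple bond on the left, stands as a double bond on the right. And how do the groups lie across that double bond? As drawn, the boron ring on C3 and the carbon with the trifluoromethyl group on C8 stand on opposite sides, with H4 on the same side as B4.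

The two reaction energies told here are taken between the separate, relaxed molecules of the two sides, as the product side's energy less the reactant side's; everything here is at B3LYP-D3(BJ)/def2-SVP in the gas phase, the geometries and harmonic frequencies too; the class is one in which two molecules become one. For this step the calculation gives a reaction energy of -54.5 kcal/mol in electronic energy and of -50.6 kcal/mol with zero-point energy: its correction is +3.9 kcal/mol. The correction is a change in zero-point energy, the energy that every vibration keeps even at absolute zero: where two molecules join, part of their translation and rotation turns into new vibrations, which add to the product side's zero-point energy. Over 22,029 computed steps of every class in which two molecules become one (up to 28 non-hydrogen atoms), the correction has a median of +4.5 kcal/mol, and four in five lie between +3.4 kcal/mol and +5.6 kcal/mol; a step of an unknown class can go by this: add 4.5 kcal/mol to its electronic reaction energy, give or take 1.1 kcal/mol. That count is mostly of cycloadditions, though, and a whole class of any kind can lie outside its margin. Narrowed to this class (104 counted steps) the median correction is +4.4 kcal/mol and four in five fall between +3.8 kcal/mol and +4.6 kcal/mol; the step told here stands inside that range. The finer rule puts the reaction energy with zero-point energy of a further step of the class at its electronic reaction energy plus 4.4 kcal/mol, margin 0.6 kcal/mol (how far that range reaches from its median); the margins told here describe the correction's spread, not the reaction energy's accuracy. Here the rule by the count of molecules yields -50.0 kcal/mol and the calculation -50.6 kcal/mol: a gap of 0.6 kcal/mol, inside that rule's margin of 1.1 kcal/mol. The class's rule yields -54.5 kcal/mol plus 4.4 kcal/mol, that is -50.1 kcal/mol, and leaves 0.5 kcal/mol to the computed -50.6 kcal/mol: inside the class's margin of 0.6 kcal/mol; on this step the class's rule is the closer of the two.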